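Take the reaction as drawn, `O=c1o[cH:7][cH:4][cH:1][cH:9]1.N#Cc1ccc([CH:2]=[CH2:5])cc1>>N#Cc1ccc([C@@H:2]2[C@H:9]3C(=O)O[C@H:7]([CH:4]=[CH:1]3)[CH2:5]2)cc1`, and look at what sits on the reacting atoms. C7 is bonded to the ring oxygen, C9 to the carbonyl carbon, C2 to the para-cyanophenyl ring, and C5 is a bare methylene end.

The step drawn here, read from left to right, is a Diels-Alder reaction of a 2-pyrone with an alkene.

The bond C9-C2 forms and the bond C7-C5 forms. C1-C4 rises to a double bond. C2-C5 drops to a single bond, C9-C1 drops to a single bond, and C4-C7 drops to a single bond.

From these structures the forecaster reasoned that the pyrone was no free diene and that bending its ring would cost energy. It reasoned that the alkene would also give up its conjugation with the aryl ring. Both costs should lift the barrier above that of a simple diene with a simple alkene. For the overall energy, the forecaster reasoned that trading two pi bonds for two sigma bonds would pay strongly. It expected the lost delocalization of the pyrone, the lost conjugation of the alkene and the cost of the bridged skeleton to take back a good share of that gain.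

Now for the height of the saddle point, where the level is ωB97M-V/def2-TZVP//B3LYP-D3(BJ)/def2-SVP in the gas phase and the energies are given in electronic energy, unless something else is named; a barrier is counted from the separated molecules. The calculation puts the climb at a barrier of 18.3 kcal/mol in electronic energy above the separated molecules at ωB97M-V/def2-TZVP//B3LYP-D3(BJ)/def2-SVP in the gas phase. The blind forecast of 27.0 kcal/mol for the barrier in electronic energy above the separated molecules at ωB97M-V/def2-TZVP//B3LYP-D3(BJ)/def2-SVP in the gas phase lies 8.7 kcal/mol over the calculated value.

The same saddle point can be quoted in other kinds of energy. Next along the line comes a barrier of 19.7 kcal/mol in electronic energy with zero-point energy above the separated molecules at ωB97M-V/def2-TZVP//B3LYP-D3(BJ)/def2-SVP in the gas phase.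

The enthalpy of activation is the heat that must go in, at constant pressure, to carry the starting molecules up to the saddle point. For this step that is a barrier of 19.0 kcal/mol in enthalpy above the separated molecules at ωB97M-V/def2-TZVP//B3LYP-D3(BJ)/def2-SVP in the gas phase.

The free energy comes next, with a barrier of 33.2 kcal/mol in free energy (harmonic, 1 atm) above the separated molecules at ωB97M-V/def2-TZVP//B3LYP-D3(BJ)/def2-SVP in the gas phase. Grimme's treatment of the low modes gives a barrier of 33.9 kcal/mol in free energy (low modes after Grimme, 1 atm) above the separated molecules at ωB97M-V/def2-TZVP//B3LYP-D3(BJ)/def2-SVP in the gas phase. The change of standard state then leads to a barrier of 31.3 kcal/mol in free energy (harmonic, 1 M) above the separated molecules at ωB97M-V/def2-TZVP//B3LYP-D3(BJ)/def2-SVP in the gas phase. With both changes in place, the figure is a barrier of 32.0 kcal/mol in free energy (low modes after Grimme, 1 M) above the separated molecules at ωB97M-V/def2-TZVP//B3LYP-D3(BJ)/def2-SVP in the gas phase.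

All of these count from the separated molecules. The count can also start elsewhere. From the other zero the calculation has a barrier of 25.6 kcal/mol in electronic energy above the complex of the two partners at ωB97M-V/def2-TZVP//B3LYP-D3(BJ)/def2-SVP in the gas phase. The free energy from the same zero comes out as a barrier of 29.2 kcal/mol in free energy (harmonic, 1 M) above the complex of the two partners at ωB97M-V/def2-TZVP//B3LYP-D3(BJ)/def2-SVP in the gas phase.

How far apart do the two zeros lie? Counted from the complex of the two partners the barrier in electronic energy at B3LYP-D3(BJ)/def2-SVP in the gas phase is 8.9 kcal/mol higher than counted from the separated molecules. Keep basis-set superposition in mind: with a double-zeta basis, partners that sit close use each other's basis functions, so the complex and the saddle point both come out a few kcal/mol too low relative to the separated molecules.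

That leaves the question of where the step leads. The step has a reaction energy of -28.6 kcal/mol in electronic energy between the separate, relaxed molecules of the two sides at ωB97M-V/def2-TZVP//B3LYP-D3(BJ)/def2-SVP in the gas phase. The blind forecast of -24.0 kcal/mol for the reaction energy in electronic energy between the separate, relaxed molecules of the two sides at ωB97M-V/def2-TZVP//B3LYP-D3(BJ)/def2-SVP in the gas phase lies 4.6 kcal/mol over the calculated value. The path has a reaction energy of -21.3 kcal/mol in electronic energy between the minima at the two ends of the path at ωB97M-V/def2-TZVP//B3LYP-D3(BJ)/def2-SVP in the gas phase. The path also has a reaction energy of -13.9 kcal/mol in electronic energy between the minima at the two ends of the path at B3LYP-D3(BJ)/def2-SVP in the gas phase.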